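We put one question on the board: how high is the barrier between this open chain and the ring it closes to? Here is the step as drawn: `CC[C:8](=[O:3])[CH-:5][N+:2]#[C:6]C(F)(F)F>>CC[c:8]1[o:3][c:6](C(F)(F)F)[n:2][cH:5]1`. The step drawn here, read from left to right, is a ring closure of a C-acyl nitrile ylide to an oxazole.

Let us walk along the left side. An ethyl group sits on the carbonyl carbon C8, which holds O3 by a double bond. C8 is joined to C5, a carbon with one hydrogen and a formal negative charge. C5 is bonded to N2, which has a formal positive charge and a triple bond to C6. C6 bears the trifluoromethyl group.

The right side is a five-membered ring. Its members are O3, C6, N2, C5 and C8. One new bond closes it: C6-O3 forms, and no bond breaks. The drawing also redistributes bonds around the ring: C8-O3 drops to a single bond, C6-N2 drops to a double bond, and C5-C8 rises to a double bond.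

That leaves us with some questions. How close are O3 and C6 at the saddle point? How far has the new bond come there, and where do the other ring bonds stand? Does charge move between these two atoms on the way up?

Let us take the distance. The optimised structures have C6-O3 measuring 2.39 Å at the transition state and C6-O3 measuring 1.35 Å at the product end of the path. Now the bonding. The bond orders are of Wiberg's kind, in the IAO basis and the charges are IAO charges, at B3LYP-D3(BJ)/def2-SVP. Here we read C6-O3 with a bond order of 0.20 at the transition state. C6-O3 has made 14% of its change in bond order. For the other ring bonds, the same geometry has C5-C8 with a bond order of 1.10, C6-N2 with a bond order of 1.99 and C8-O3 with a bond order of 1.72. The saddle point is early.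

Next, the two atoms that meet. The calculation places a charge of -0.41 e on O3 at the reactant end of the path and a charge of -0.40 e on O3 at the transition state. Beside these stand a charge of -0.04 e on C6 at the reactant end of the path and a charge of 0.02 e on C6 at the transition state.

Back to our opening question. The setting, unless another is named: electronic energy with zero-point energy, ωB97M-V/def2-TZVP//B3LYP-D3(BJ)/def2-SVP, the gas phase, with a barrier measured from the minimum at the reactant end of the path. The closure costs a barrier of 3.3 kcal/mol at ωB97M-V/def2-TZVP//B3LYP-D3(BJ)/def2-SVP in the gas phase, in electronic energy with zero-point energy, above the minimum at the reactant end of the path. And where does the step end? The ring comes with a -47.2 kcal/mol reaction energy at ωB97M-V/def2-TZVP//B3LYP-D3(BJ)/def2-SVP in the gas phase, in electronic energy with zero-point energy, between the minima at the two ends of the path.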